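Which bonds have to be made, and which have to change, to get from the left side to the right side of `[N-:3]=[N+:7]=[O:9].COB(OC)[C:6]#[CH:5]>>COB(OC)[c:6]1[o:9][n:7][n:3][cH:5]1`?

O9-C6 and N3-C5 are the two bonds to make. The step drawn here, read from left to right, is a 1,3-dipolar cycloaddition of nitrous oxide to an alkyne. As for breaking, no pair of atoms bonded on the left comes apart on the right; what goes is multiple bonding in the drawing.

Take the left side first, which holds two molecules. Nitrous oxide is a chain of three atoms, N3, N7 and O9, joined by two double bonds, with a negative formal charge on N3 and a positive one on N7. The alkyne has its triple bond between C6 and C5, a hydrogen on C5, and on C6 a boron atom carrying two methoxy groups.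

The right side holds one neutral molecule, a five-membered ring of one oxygen, two nitrogens and two carbons. O9, bonded to N7 alone on the left, is bonded to N7 and C6 on the right, and N3 is bonded to N7 and C5. O9-N7 drops to a single bond. C6-C5 is drawn triple on the left and double in the ring. The formal charges on N3 and N7 are gone. The boron group stands on C6, next to O9, and the hydrogen stands on C5, next to N3.

All energies are electronic energies in the gas phase; the two levels differ in how the energy is computed, not in the structures: the geometries are those of B3LYP-D3(BJ)/def2-SVP; a reaction energy is the difference between the separate, relaxed molecules of the two sides. From B3LYP/def2-SVP to B3LYP-D3(BJ)/def2-SVP this step's reaction energy goes from -38.7 kcal/mol to -42.4 kcal/mol, a shift of -3.7 kcal/mol. In this class, with 119 steps counted, the median shift is -4.3 kcal/mol and eight of ten fall between -6.0 kcal/mol and -3.9 kcal/mol; among those counted, this step lies over that span. For a further step in this class, the class's rule gives that step's reaction energy at B3LYP-D3(BJ)/def2-SVP as the one at B3LYP/def2-SVP less 4.3 kcal/mol, give or take 1.7 kcal/mol (how far that span reaches from its median); what the margin covers is the shift's spread among the counted steps, not the error of either level. This step by the rule: -38.7 kcal/mol less 4.3 kcal/mol comes to -43.0 kcal/mol; the value computed at B3LYP-D3(BJ)/def2-SVP is -42.4 kcal/mol, a gap of 0.6 kcal/mol, inside the margin; without the median shift the two values lie 3.7 kcal/mol apart; since the margin is the span's longer side, a step beyond the end nearer the median can still lie inside it.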